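On the left of `CC(C)=[S:4].C1CC1[C:8](=[O:6])[O:7][OH:5]>>CC(C)=[S:4]=[O:5].C1CC1[C:8]([OH:6])=[O:7]`, two methyl groups sit on the carbon that carries S4, and a cyclopropyl ring sits on C8. C8 also holds O6 and O7, O7 is joined to O5, and O5 carries H5.

Which bonds must change can be read from the drawing. S4-O5 forms and H5-O6 forms, while O5-H5 breaks and O5-O7 breaks. At C8, O7-C8 rises to a double bond and C8-O6 drops to a single bond. The step drawn here, read from left to right, is an oxidation of a thiocarbonyl compound at sulfur to a sulfine (a thiocarbonyl oxide) by a peracid.

How high is the barrier at the level where the structures were found? The saddle point and the minima on both sides were optimised at B3LYP-D3(BJ)/def2-SVP. Unless something else is named, barriers are counted from the separated molecules and given in electronic energy, in the gas phase, at B3LYP-D3(BJ)/def2-SVP. For this step the calculation gives a barrier of 5.9 kcal/mol at B3LYP-D3(BJ)/def2-SVP in the gas phase, in electronic energy, above the separated molecules.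

What do other levels give on those geometries? Each of them is a single point on the same geometries. With the dispersion term left out, those geometries give a barrier of 9.0 kcal/mol at B3LYP/def2-SVP//B3LYP-D3(BJ)/def2-SVP in the gas phase, in electronic energy, above the separated molecules. The next two levels share one functional and differ in basis set. One of them gives a barrier of 20.0 kcal/mol at M06-2X/6-31G(d)//B3LYP-D3(BJ)/def2-SVP in the gas phase, in electronic energy, above the separated molecules. The other gives a barrier of 20.3 kcal/mol at M06-2X/def2-TZVP//B3LYP-D3(BJ)/def2-SVP in the gas phase, in electronic energy, above the separated molecules. The last two levels share another functional and again differ in basis set. Here the step has a barrier of 14.6 kcal/mol at ωB97X-D/6-311+G(d,p)//B3LYP-D3(BJ)/def2-SVP in the gas phase, in electronic energy, above the separated molecules. Its partner level gives a barrier of 17.2 kcal/mol at ωB97X-D/def2-TZVP//B3LYP-D3(BJ)/def2-SVP in the gas phase, in electronic energy, above the separated molecules.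

And what does each level say of the two ends of the step? The geometry's own level gives a reaction energy of -39.2 kcal/mol at B3LYP-D3(BJ)/def2-SVP in the gas phase, in electronic energy, between the separate, relaxed molecules of the two sides, and with the dispersion term left out the same geometries give a reaction energy of -38.7 kcal/mol at B3LYP/def2-SVP//B3LYP-D3(BJ)/def2-SVP in the gas phase, in electronic energy, between the separate, relaxed molecules of the two sides. The next pair arrives at a reaction energy of -36.2 kcal/mol at M06-2X/6-31G(d)//B3LYP-D3(BJ)/def2-SVP in the gas phase, in electronic energy, between the separate, relaxed molecules of the two sides and a reaction energy of -50.6 kcal/mol at M06-2X/def2-TZVP//B3LYP-D3(BJ)/def2-SVP in the gas phase, in electronic energy, between the separate, relaxed molecules of the two sides. The last pair arrives at a reaction energy of -40.9 kcal/mol at ωB97X-D/6-311+G(d,p)//B3LYP-D3(BJ)/def2-SVP in the gas phase, in electronic energy, between the separate, relaxed molecules of the two sides and a reaction energy of -52.1 kcal/mol at ωB97X-D/def2-TZVP//B3LYP-D3(BJ)/def2-SVP in the gas phase, in electronic energy, between the separate, relaxed molecules of the two sides.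

By how much does each barrier differ from the one at the geometry's own level? The dispersion term comes first: at B3LYP-D3(BJ)/def2-SVP, in electronic energy, the D3(BJ) dispersion term lowers the barrier, counted from the separated molecules, by 3.1 kcal/mol. Within the next pair, going from B3LYP-D3(BJ)/def2-SVP to M06-2X/6-31G(d)//B3LYP-D3(BJ)/def2-SVP, in electronic energy in the gas phase, raises the barrier, counted from the separated molecules, by 14.1 kcal/mol, and going from B3LYP-D3(BJ)/def2-SVP to M06-2X/def2-TZVP//B3LYP-D3(BJ)/def2-SVP, in electronic energy in the gas phase, raises the barrier, counted from the separated molecules, by 14.4 kcal/mol. Within the last pair, going from B3LYP-D3(BJ)/def2-SVP to ωB97X-D/6-311+G(d,p)//B3LYP-D3(BJ)/def2-SVP, in electronic energy in the gas phase, raises the barrier, counted from the separated molecules, by 8.7 kcal/mol, and going from B3LYP-D3(BJ)/def2-SVP to ωB97X-D/def2-TZVP//B3LYP-D3(BJ)/def2-SVP, in electronic energy in the gas phase, raises the barrier, counted from the separated molecules, by 11.3 kcal/mol.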